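As drawn, the step reads `[CH:4](/c1c(Cl)[nH]c2cc(Cl)ccc12)=[N:2]/c1ccc(cc1)F.[C:10]([C@@H]1CCC[N:7]1[C:11]1=[CH:5]CCCC1)(=O)[OH:3]>>c1(Cl)cc2[nH]c(Cl)c([C@@H:4]([C@@H:5]3CCCC/[C:11]3=[N+:7]3\[C@H]([C:10]([O-:3])=O)CCC3)[NH:2]c3ccc(cc3)F)c2cc1`. In the substrate, N2 carries a fluorophenyl group and is double-bonded to C4, and C4 carries one hydrogen and a fused ring system with two chlorine atoms. In the cyclohexanone proline enamine, C5 and C11 share the double bond of a six-membered ring. C5 carries one hydrogen, and C11 is bonded to N7, the nitrogen of a five-membered ring. The ring carbon next to N7 bears the carboxylic acid group, in which O3 is singly bonded to C10 and carries H3.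

The drawing shows an addition of a proline enamine to an imine. Two bonds form, C4-C5 and N2-H3, and one breaks, H3-O3. Between the two sides, C11-C5 becomes a single bond, N7-C11 becomes double and N2-C4 falls to a single bond. The Wiberg bond orders come from GFN2-xTB. In the drawn product, N7 bears a formal positive charge and O3 a formal negative one.

How close do C4 and C5 stand at the transition state, and where does H3 stand between O3 and N2? The saddle point shows a C4-C5 separation of 2.24 Å and N2-H3 at 1.08 Å and H3-O3 at 1.50 Å in the transition state. For comparison, the minima on either side have an H3-O3 length of 0.99 Å at the reactant end of the path, C4-C5 measuring 1.56 Å at the product end and N2-H3 measuring 1.02 Å at the end of the path.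

And the bond orders of the three bonds that form or break? The computed structure shows a bond order of 0.31 for C4-C5 in the transition state, a bond order of 0.72 for N2-H3 and a bond order of 0.17 for H3-O3. What of the neighbouring bonds in the same structure? The enamine part shows a bond order of 1.39 for C11-C5 and a bond order of 1.34 for N7-C11. The imine bond and the carboxyl group, in turn, show a bond order of 1.39 for N2-C4 and a bond order of 1.41 for O3-C10.

How high is the saddle point, and where does the product stand? The origin of both energies and geometries is a neural network potential named OrbMol v2. Energies are gas-phase free energy (low modes treated after Grimme, 1 atm and 298 K), counted from the complex of the two partners, unless noted. The calculation returns a barrier of 16.9 kcal/mol. For the product side, the computed figure is a reaction energy of 1.6 kcal/mol between the minima at either end. The path was traced from a single initial conformer. The potential was fitted to ωB97M-V in def2-TZVPD. One shift fitted to DFT on steps of this kind lowered the energy of the saddle point by three tenths of a kcal/mol.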